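`COC(=O)[C:1](S(C)(=O)=O)=[N+:4]=[N-:9].Br[C:5]#[CH:3]`

Five atoms make up the ring in which the bonds change, C1, N4 and N9 of the diazo compound and C3 and C5 of the alkyne, in the reaction `COC(=O)[C:1](S(C)(=O)=O)=[N+:4]=[N-:9].Br[C:5]#[CH:3]>>COC(=O)[C@:1]1(S(C)(=O)=O)[N:4]=[N:9][CH:3]=[C:5]1Br`. The step drawn here, read from left to right, is a 1,3-dipolar cycloaddition of a diazo compound to an alkyne. In the diazo compound C1 carries the ester group and the methylsulfonyl group and is double-bonded to N4, which is double-bonded in turn to the terminal N9. N4 bears a formal positive charge and N9 a formal negative one. In the alkyne C5 carries the bromine and C3 the hydrogen, and the two are joined by a triple bond. Two bonds form, C1-C5 and N9-C3, so the two partners join at both ends of their reacting units. C1-N4 drops to a single bond, and C5-C3 goes from a triple to a double bond. The product has a five-membered ring with the sequence C1, N4, N9, C3, C5, and it keeps a double bond between N4 and N9 and another between C3 and C5. C1 now holds four single bonds, to the ester carbon, the sulfur, N4 and C5, and the bromine stays on C5, beside C1.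

The path from the reactant end to the product end comes next. What follows is electronic energy at B3LYP-D3(BJ)/def2-SVP in the gas phase, with each barrier counted from the complex of the two partners, wherever nothing else is named. The charges are IAO charges and the bond orders are of Wiberg's kind, in the IAO basis. The bonds to look at are C1-C5 and N9-C3: 1% into the stretch of the path in which the bonds change, the electronic energy at B3LYP-D3(BJ)/def2-SVP in the gas phase stands at 14.8 kcal/mol above the complex of the two partners; C1-C5 is 2.67 Å long (bond order 0.06), N9-C3 is 2.51 Å long (0.06). Where does the transition state lie? The transition state is reached at 34% of the stretch of the path in which the bonds change. How high does that saddle point stand? The climb to it comes to a barrier of 24.4 kcal/mol above the complex of the two partners, in electronic energy at B3LYP-D3(BJ)/def2-SVP in the gas phase. Beside it stands a barrier of 28.2 kcal/mol above the complex of the two partners, in electronic energy at ωB97M-V/def2-TZVP//B3LYP-D3(BJ)/def2-SVP in the gas phase. How far have the two forming bonds come there? The two forming bonds have made 28% of their change in bond order at the transition state, on average: by that measure (under 40% early, over 60% late) it is early; where it lies on the way, in per cent of the stretch, is another measure. Which of C1-C5 and N9-C3 has come further at that saddle point? At the transition state, C1-C5 and N9-C3 are about equally far along. And along the whole stretch, do C1-C5 and N9-C3 change together or one after the other? Along the path C1-C5 and N9-C3 change together. Along the path the bonds change in one stage. Where does each of the two reach the midpoint of its change? C1-C5 reaches half of its change at 50% of the stretch of the path in which the bonds change, and N9-C3 reaches half of its change at 52% of that stretch. Back at C1-C5 and N9-C3, 49% into the stretch of the path in which the bonds change, the electronic energy at B3LYP-D3(BJ)/def2-SVP in the gas phase stands at 20.6 kcal/mol above the complex of the two partners; C1-C5 is 2.14 Å long (bond order 0.49), N9-C3 is 2.02 Å long (0.52). At 49% of that stretch the path is not yet at its end: the energy there lies 61.4 kcal/mol above the minimum at the product end of the path. The calculation gives a -40.8 kcal/mol reaction energy between the minima at the two ends of the path, in electronic energy at B3LYP-D3(BJ)/def2-SVP in the gas phase.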